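Look at the groups on the two carbons of the reactant in `N[CH:8]([OH:4])[CH:6](N)O>>N[CH2:6]O.N[CH:8]=[O:4]`. C6 and C8 are joined to each other, and each carries an amino group, a hydroxyl group and one hydrogen. The steps of its class are taken from two public data sets and computed anew: those in which the same pattern of bonds between the same elements forms, breaks and changes in order.

What do the labels single out in `N[CH:8]([OH:4])[CH:6](N)O`? Of the two hydroxyl groups, the one on C8 is labelled: its oxygen is O4 and its hydrogen is H4. The hydroxyl group on C6 carries no label, and neither do the two amino groups or the two hydrogens on the carbons. You find all of these unchanged on the right of the arrow, each on its own carbon.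

Now, which bonds change? C6-C8 breaks, and the one molecule becomes two. O4-H4 breaks as well, and C6-H4 forms, which means that H4 passes from O4 to C6. C8-O4 rises to a double bond.

What does the reacting part look like at the saddle point? There the reacting atoms C6, C8, O4 and H4 form a ring of four atoms.

And what do you have on the right? C6 now bears two hydrogens beside its amino and hydroxyl groups, and that molecule is `NCO`, aminomethanol. C8 now bears a doubly bonded oxygen beside its amino group and its hydrogen, and that molecule is `NC=O`, formamide.

Barriers from the minimum at the reactant end of the path, in electronic energy, in the gas phase, on geometries optimised at B3LYP-D3(BJ)/def2-SVP. 87.7 kcal/mol at M06-2X/def2-TZVP, 86.7 kcal/mol at ωB97M-V/def2-TZVP: this step's barrier moves by -1.0 kcal/mol between the two. The class's own record, 194 steps computed alike: a median move of -0.3 kcal/mol, eight of ten from -1.2 kcal/mol to 0.0 kcal/mol: this step lies inside that span. Between M06-2X/def2-TZVP and ωB97M-V/def2-TZVP the class's median move is small, -0.3 kcal/mol: on a next step of this class computed alike it is the allowance that counts: 0.9 kcal/mol around the barrier at M06-2X/def2-TZVP with the median added, as in eight of ten or more of these steps. For this step too the sum came within the allowance: 87.4 kcal/mol, 0.7 kcal/mol from its barrier at ωB97M-V/def2-TZVP; with nothing added the two barriers lie 1.0 kcal/mol apart; this step is one of the 194 steps counted.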